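The bonds to be made and broken, named by atom label, can be read off the drawing: `[N-:4]=[N+:2]=[O:1].C=CCN1C(=O)[CH:9]=[CH:5]C1=O>>C=CCN1C(=O)[C@H:9]2[O:1][N:2]=[N:4][C@H:5]2C1=O`.

As drawn, from left to right, this step is a 1,3-dipolar cycloaddition of nitrous oxide to an alkene.

The left side holds two molecules. Nitrous oxide, `[N-:4]=[N+:2]=[O:1]`, is a chain of three atoms with N2 in the middle, O1 at one end and N4 at the other; as drawn, N4 carries a negative formal charge and N2 a positive one. The alkene partner, `C=CCN1C(=O)[CH:9]=[CH:5]C1=O`, is a maleimide: a five-membered imide ring whose nitrogen carries an allyl group. The double bond C9-C5 is part of that ring. One carbonyl group of the imide stands on C9, and the other stands on C5.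

The right side holds one molecule, `C=CCN1C(=O)[C@H:9]2[O:1][N:2]=[N:4][C@H:5]2C1=O`. O1-C9 is a new bond and N4-C5 is a new bond, and these close a five-membered ring of O1, N2, N4, C5 and C9, which shares C9-C5 with the imide ring. C9-C5 drops to a single bond, and O1-N2 drops to a single bond. N2 and N4 are drawn with a double bond between them in the product, and neither nitrogen carries a formal charge there. C9 and C5 are both drawn as stereocentres in the product. No atom is lost on either side.

The two reaction energies told here are taken between the separate, relaxed molecules of the two sides, as the product side's energy less the reactant side's; throughout this class two molecules become one; everything here is at B3LYP-D3(BJ)/def2-SVP in the gas phase, the geometries and harmonic frequencies too; 298.15 K, every species an ideal gas at 1 atm.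

For this step the calculation gives a reaction energy of -3.6 kcal/mol in electronic energy and of 10.3 kcal/mol in free energy: its correction is +13.9 kcal/mol.

+12.2 kcal/mol is the entropy term by itself: two freely moving molecules have become one, which trades translation and rotation for vibration; zero-point energy and thermal enthalpy make up the other +1.7 kcal/mol of the correction.

Across all classes, over 22,021 computed steps in which two molecules become one (none larger than 28 non-hydrogen atoms), the correction has a median of +18.1 kcal/mol, and four in five lie between +16.1 kcal/mol and +19.7 kcal/mol; where no class is known, add 18.1 kcal/mol to the electronic reaction energy and keep a margin of 2.0 kcal/mol. The margin is too narrow for some kinds of joining, though, whose correction is only about 15 kcal/mol.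

For the 152 steps counted in this class alone the correction has a median of +14.3 kcal/mol and spans +13.6 kcal/mol to +15.3 kcal/mol in four cases of five; the step told here stands inside that range.

The reaction energy in free energy of a further step of this class is estimated by its electronic reaction energy plus 14.3 kcal/mol, the margin being 1.0 kcal/mol (how far that range reaches from its median); what the margin covers is the correction's spread, not the error of a reaction energy.

The coarser rule, worked on this step, gives 14.5 kcal/mol where the calculation has 10.3 kcal/mol: 4.2 kcal/mol apart, outside the coarser rule's margin of 2.0 kcal/mol.

With the class known, -3.6 kcal/mol plus 14.3 kcal/mol comes to 10.7 kcal/mol, which leaves 0.4 kcal/mol to the computed 10.3 kcal/mol, inside the class's margin of 1.0 kcal/mol; here the class's rule comes nearer.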